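Here is the step, written out with its labelled atoms: `CO[B:9](OC)[CH2:2]/[CH:7]=[CH:5]/Cl.FC[CH:8]=[O:6]>>CO[B:9](OC)[O:6][C@H:8](CF)[C@@H:5](Cl)[CH:7]=[CH2:2]`.

As drawn, from left to right, this step is an allylboration of an aldehyde.

What sits at the reacting atoms? On the left, boron B9 carries two methoxy groups and the methylene carbon C2. C2 is joined to C7, C7 is double-bonded to C5, and C5 bears a chlorine atom and a hydrogen. Across that double bond, you see the chlorine and C2 drawn trans to each other. And the partner? It is fluoroacetaldehyde: its carbonyl carbon C8 holds a hydrogen and a fluoromethyl group, and its carbonyl oxygen is O6.

Now look at the right-hand side. What is the product? It is a single molecule in which B9 holds three oxygens: the two of the methoxy groups and O6. Which bonds are new? C5-C8 forms, and B9-O6 forms. Which bond is gone? C2-B9 breaks. What becomes of the double bonds? C7-C2 rises to a double bond, which gives a vinyl group on C5. C5-C7 drops to a single bond, and O6-C8 drops to a single bond. You now find the chlorine and the oxygen on neighbouring carbons, C5 and C8, and each of these two carbons is drawn as a stereocentre with a defined configuration.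

A reaction energy is the difference between the separate, relaxed molecules of the two sides; the geometries come from B3LYP-D3(BJ)/def2-SVP and stay the same at both levels; all energies are electronic energies in the gas phase.

This step's reaction energy reads -47.8 kcal/mol at M06-2X/def2-TZVP and -45.5 kcal/mol at ωB97M-V/def2-TZVP; the shift is +2.3 kcal/mol.

Within the class, over 98 counted steps, shifts run from +2.1 kcal/mol to +3.1 kcal/mol in eight cases of ten, with a median of +2.6 kcal/mol; this step, one of those counted, lies inside that span.

For a further step of this class, add 2.6 kcal/mol to its reaction energy at M06-2X/def2-TZVP to estimate the one at ωB97M-V/def2-TZVP, allowing 0.5 kcal/mol (how far the span above reaches from its median); the margin is on the shift between the two levels alone, not on how accurate either level is.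

For this step the rule yields -47.8 kcal/mol plus 2.6 kcal/mol, that is -45.2 kcal/mol, where ωB97M-V/def2-TZVP gives -45.5 kcal/mol; the difference, 0.3 kcal/mol, is inside the margin.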